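Notes to self on `CO[C:7]([S:4][CH2:6][CH:5]=[CH2:2])=[CH2:8]>>CO[C:7](=[S:4])[CH2:8][CH2:2][CH:5]=[CH2:6]`. Start with what sits where in `CO[C:7]([S:4][CH2:6][CH:5]=[CH2:2])=[CH2:8]`. C7 carries three things: a methoxy group, the sulfur S4, and a double bond to the terminal methylene C8. S4 is the bridge to an allyl group, bonded to the methylene C6, which is followed by C5 and then the terminal methylene C2. Reading along the chain gives C8, C7, S4, C6, C5, C2, a run of six atoms with a double bond at each end and the sulfur-carbon single bond in the middle.

In the product `CO[C:7](=[S:4])[CH2:8][CH2:2][CH:5]=[CH2:6]` the two chain ends are joined. C8-C2 forms, and S4-C6 breaks. The other four bonds of the chain swap their character as drawn: C7-S4 rises to a double bond, C6-C5 rises to a double bond, C8-C7 drops to a single bond, C5-C2 drops to a single bond. The methoxy group stays on C7 throughout, so the product is a thiocarbonyl compound with a butenyl chain. At the saddle point the reacting atoms form a ring of six atoms, in a boat shape.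

The saddle point and the minima on both sides were optimised at B3LYP-D3(BJ)/def2-SVP in the gas phase; every other level is a single point on those geometries. Questions to keep open: how high is the barrier at the geometry's own level? What does each of the other levels give for the same saddle point? By how much does each differ from the geometry's own level, and in which direction?

Convention for everything below: barriers are counted from the reactant at its lowest located minimum; unless something else is named they are given in electronic energy, in the gas phase, at B3LYP-D3(BJ)/def2-SVP.

For the geometry's own level the calculation finds a barrier of 20.2 kcal/mol in electronic energy above the reactant at its lowest located minimum at B3LYP-D3(BJ)/def2-SVP in the gas phase. Keeping the functional name and going to the other small basis, I get a barrier of 21.4 kcal/mol in electronic energy above the reactant at its lowest located minimum at B3LYP/6-31G(d)//B3LYP-D3(BJ)/def2-SVP in the gas phase. The next level in my order yields a barrier of 23.3 kcal/mol in electronic energy above the reactant at its lowest located minimum at PBE0-D3(BJ)/def2-TZVP//B3LYP-D3(BJ)/def2-SVP in the gas phase. The last one has a barrier of 27.0 kcal/mol in electronic energy above the reactant at its lowest located minimum at ωB97X-D/6-311+G(d,p)//B3LYP-D3(BJ)/def2-SVP in the gas phase.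

Reaction energies, same order. The geometry's own level comes with a reaction energy of -18.6 kcal/mol in electronic energy between the separate, relaxed molecules of the two sides at B3LYP-D3(BJ)/def2-SVP in the gas phase. Next is a reaction energy of -19.7 kcal/mol in electronic energy between the separate, relaxed molecules of the two sides at B3LYP/6-31G(d)//B3LYP-D3(BJ)/def2-SVP in the gas phase. Then comes a reaction energy of -16.4 kcal/mol in electronic energy between the separate, relaxed molecules of the two sides at PBE0-D3(BJ)/def2-TZVP//B3LYP-D3(BJ)/def2-SVP in the gas phase. The fourth entry is a reaction energy of -18.6 kcal/mol in electronic energy between the separate, relaxed molecules of the two sides at ωB97X-D/6-311+G(d,p)//B3LYP-D3(BJ)/def2-SVP in the gas phase.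

Now the shifts of the barrier, same order again. Set against B3LYP-D3(BJ)/def2-SVP, B3LYP/6-31G(d)//B3LYP-D3(BJ)/def2-SVP raises the barrier, counted from the reactant at its lowest located minimum, by 1.2 kcal/mol, both in electronic energy in the gas phase. Set against B3LYP-D3(BJ)/def2-SVP, PBE0-D3(BJ)/def2-TZVP//B3LYP-D3(BJ)/def2-SVP raises the barrier, counted from the reactant at its lowest located minimum, by 3.2 kcal/mol, both in electronic energy in the gas phase. Set against B3LYP-D3(BJ)/def2-SVP, ωB97X-D/6-311+G(d,p)//B3LYP-D3(BJ)/def2-SVP raises the barrier, counted from the reactant at its lowest located minimum, by 6.8 kcal/mol, both in electronic energy in the gas phase.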